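In `C1C[C:4](=[O+:7][O-:5])C1.CC(=O)OCCC[SH:1]>>CC(=O)OCCC[S:1][C:4]1([O:7][OH:5])CCC1`, the carbon C4 is a member of a ring of four carbons, flanked there by two methylene groups, and carries O7 by a double bond, while the sulfur S1 carries H1 and the end of a chain of three methylene groups.

As drawn, from left to right, this step is an addition of the S-H bond of a single thiol molecule across a carbonyl oxide, computed in the gas phase.

The left side holds two molecules. In the carbonyl oxide `[O-:5][O+:7]=[C:4]1CCC1`, O7 bears a formal positive charge and is bonded to O5, a terminal oxygen with a formal negative charge. The thiol `CC(=O)OCCC[SH:1]` ends, at the other end of its chain from S1, in an acetate ester, and the chain is attached to the single-bonded oxygen of that ester. The right side holds one molecule, `CC(=O)OCCC[S:1][C:4]1([O:7][OH:5])CCC1`, with no formal charges. New on this side are C4-S1 and O5-H1. S1-H1 is gone, H1 having passed from S1 to O5. C4-O7 drops to a single bond. C4 carries four single bonds in the product: to S1, to O7 and to its two ring neighbours. O5 and O7 form a hydroperoxy group on C4, and S1 is a sulfide sulfur between C4 and the chain.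

The two levels differ in how the energy is computed, not in the structures: the geometries are those of B3LYP-D3(BJ)/def2-SVP; the comparison is of electronic energies in the gas phase; reaction energies are differences between the separate, relaxed molecules of the two sides. At B3LYP/def2-SVP this step's reaction energy is -46.2 kcal/mol; at B3LYP-D3(BJ)/def2-SVP it is -54.8 kcal/mol: a shift of -8.6 kcal/mol. Over 92 counted steps of this class, shifts run from -9.9 kcal/mol to -7.4 kcal/mol in eight cases of ten, with a median of -8.5 kcal/mol; among those counted, this step lies inside that span. With a further step of this class in hand, the estimate of the reaction energy at B3LYP-D3(BJ)/def2-SVP is the value at B3LYP/def2-SVP less 8.5 kcal/mol, give or take 1.4 kcal/mol (how far that span reaches from its median); the margin is on the shift between the two levels alone, not on how accurate either level is. This step by the rule: -46.2 kcal/mol less 8.5 kcal/mol comes to -54.7 kcal/mol; at B3LYP-D3(BJ)/def2-SVP the calculation gives -54.8 kcal/mol, 0.1 kcal/mol away, inside the margin; without the median shift the two values lie 8.6 kcal/mol apart.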